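Student: What does this step do to its two molecules, and what does it come to in energy?

Tutor: Begin with the groups on the reacting atoms, which the drawing shows: `C=CC[N+:1](=[CH2:4])[O-:6].CS[C:7]#[C:5]C>>C=CC[N:1]1[CH2:4][C:5](C)=[C:7](SC)[O:6]1`.

As drawn, from left to right, this step is a 1,3-dipolar cycloaddition of a nitrone to an alkyne.

On the left stands the nitrone `C=CC[N+:1](=[CH2:4])[O-:6]`. Its N1 carries an allyl group and a formal positive charge, and its O6 carries a formal negative charge. The carbon C4, double-bonded to N1, is a bare methylene end with two hydrogens. Its partner is the alkyne `C[C:5]#[C:7]SC`, and the two carbons of the triple bond carry different groups: C5 has a methyl group, and C7 has a methylthio group attached through sulfur.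

On the right stands one neutral molecule, `C=CC[N:1]1[CH2:4][C:5](C)=[C:7](SC)[O:6]1`, with a ring of five atoms: N1, C4, C5, C7 and O6. Two bonds are new on this side. C4-C5 is a new bond from the methylene end to the methyl-bearing carbon, and O6-C7 is a new bond from the oxygen to the sulfur-bearing carbon. No drawn bond is lost outright. C4-N1 drops to a single bond, and C5-C7 changes from a triple bond to a double bond.

The two reaction energies told here are taken between the separate, relaxed molecules of the two sides, as the product side's energy less the reactant side's; geometries, harmonic frequencies and energies are all computed at B3LYP-D3(BJ)/def2-SVP in the gas phase; the class is one in which two molecules become one; each species counts as an ideal gas at 1 atm, 298.15 K.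

This step's reaction energy: -49.8 kcal/mol in electronic energy, -31.2 kcal/mol in free energy; the correction is +18.6 kcal/mol.

+16.2 kcal/mol is the entropy term by itself: two freely moving molecules have become one, which trades translation and rotation for vibration; beside the entropy term stands +2.4 kcal/mol of zero-point energy and thermal enthalpy.

Across all classes, over 22,021 computed steps in which two molecules become one (none larger than 28 non-hydrogen atoms), the corrections centre on a median of +18.1 kcal/mol, with four in five between +16.1 kcal/mol and +19.7 kcal/mol; a step of an unknown class can go by this: add 18.1 kcal/mol to its electronic reaction energy, give or take 2.0 kcal/mol. That margin comes from the classes counted, most of them cycloadditions, and does not hold for every class: many steps that join two molecules add only about 15 kcal/mol.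

The 422 steps counted for this class have their median correction at +16.9 kcal/mol, and four in five of the corrections lie between +15.4 kcal/mol and +18.3 kcal/mol; this step lies over that range.

With the class known, add 16.9 kcal/mol to a further step's electronic reaction energy to get the one in free energy, with a margin of 1.5 kcal/mol, as far as that range reaches from the median; such a margin covers the correction alone and says nothing of how accurate either reaction energy is.

For this step the coarser estimate is -31.7 kcal/mol, the computed value -31.2 kcal/mol: 0.5 kcal/mol away, inside the coarser rule's margin of 2.0 kcal/mol.

By the class's rule the estimate is -49.8 kcal/mol plus 16.9 kcal/mol, or -32.9 kcal/mol: a gap of 1.7 kcal/mol to the computed -31.2 kcal/mol, outside that rule's margin of 1.5 kcal/mol; of the two the rule by the count of molecules lands nearer.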